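What sits on the atoms that react? The drawing comes first: `C[C:8](=[O:7])/[CH:2]=[CH:9]\[O:5][SiH2:3]c1ccc(C#N)cc1>>C/[C:8]([O:7][SiH2:3]c1ccc(C#N)cc1)=[CH:2]/[CH:9]=[O:5]`. Si3 carries two hydrogens and an aryl ring that bears a cyano group. On the left it is bound to O5, and O5 stands on C9. C9 is doubly bonded to C2, and C2 is joined to C8, which bears a methyl group and the ketone oxygen O7. On the right Si3 is bound to O7, and C9 is an aldehyde carbon. The step drawn here, read from left to right, is a 1,5-shift of a silyl group between the two oxygens of a silyl enol ether of a 1,3-dicarbonyl compound. O7-Si3 forms and O5-Si3 breaks. C8-C2 rises to a double bond while C2-C9 drops to a single bond. C9-O5 rises to a double bond while O7-C8 drops to a single bond.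

What should the barrier be, judged from these structures alone? The forecaster reasoned that the alkene geometry should place O5 and O7 on the same side. It expected silicon to be bound to both oxygens at once in the transition state. The forecaster thought that silicon would accept such a five-coordinate arrangement readily. It reasoned that the cyano group should make silicon more electrophilic and should shave a little off the barrier.

And the balance of the step? The forecaster reasoned that the methyl ketone of the reactant should be worth more than the aldehyde of the product. It expected the more substituted double bond of the product to pay some of that back. The forecaster judged the loss of the ketone to be slightly heavier, and it expected the step to end close to thermoneutral and marginally uphill.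

How high is the saddle point, then? That question needs a convention before it can have a number. Here, energies are given in electronic energy at ωB97M-V/def2-TZVP//B3LYP-D3(BJ)/def2-SVP in the gas phase, unless something else is named, and a barrier is counted from the reactant at its lowest located minimum. The calculation arrives at a barrier in electronic energy above the reactant at its lowest located minimum at ωB97M-V/def2-TZVP//B3LYP-D3(BJ)/def2-SVP in the gas phase that comes to 3.6 kcal/mol. The blind forecast of 18.0 kcal/mol for the barrier in electronic energy above the reactant at its lowest located minimum at ωB97M-V/def2-TZVP//B3LYP-D3(BJ)/def2-SVP in the gas phase lies 14.4 kcal/mol over the calculated value.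

Is that figure the whole answer? The same saddle point carries other numbers. Zero-point energy is the vibrational energy that a molecule keeps even at absolute zero. With it the step shows a barrier in electronic energy with zero-point energy above the reactant at its lowest located minimum at ωB97M-V/def2-TZVP//B3LYP-D3(BJ)/def2-SVP in the gas phase that comes to 3.6 kcal/mol. Going from electronic energy to electronic energy with zero-point energy at B3LYP-D3(BJ)/def2-SVP in the gas phase moves the barrier, counted from the reactant at its lowest located minimum, by 0.1 kcal/mol, which counts as about the same.

What does enthalpy do to the figure? The calculation now has a barrier in enthalpy above the reactant at its lowest located minimum at ωB97M-V/def2-TZVP//B3LYP-D3(BJ)/def2-SVP in the gas phase that comes to 2.9 kcal/mol.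

And free energy? For that the step carries a barrier in free energy (harmonic, 1 atm) above the reactant at its lowest located minimum at ωB97M-V/def2-TZVP//B3LYP-D3(BJ)/def2-SVP in the gas phase that comes to 5.3 kcal/mol. Going from electronic energy to free energy (harmonic, 1 atm) at B3LYP-D3(BJ)/def2-SVP in the gas phase raises the barrier, counted from the reactant at its lowest located minimum, by 1.6 kcal/mol.

Does the treatment of the low modes matter? The saddle point then stands at a barrier in free energy (low modes after Grimme, 1 atm) above the reactant at its lowest located minimum at ωB97M-V/def2-TZVP//B3LYP-D3(BJ)/def2-SVP in the gas phase that comes to 4.5 kcal/mol.

Does the standard state matter? On the first treatment the step has a barrier in free energy (harmonic, 1 M) above the reactant at its lowest located minimum at ωB97M-V/def2-TZVP//B3LYP-D3(BJ)/def2-SVP in the gas phase that comes to 5.3 kcal/mol. On the second it has a barrier in free energy (low modes after Grimme, 1 M) above the reactant at its lowest located minimum at ωB97M-V/def2-TZVP//B3LYP-D3(BJ)/def2-SVP in the gas phase that comes to 4.5 kcal/mol.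

Where does the step lead? Beside the barriers stands a reaction energy of 0.5 kcal/mol in electronic energy between the minima at the two ends of the path at B3LYP-D3(BJ)/def2-SVP in the gas phase. The path ends on a reaction energy of 0.9 kcal/mol in electronic energy between the minima at the two ends of the path at ωB97M-V/def2-TZVP//B3LYP-D3(BJ)/def2-SVP in the gas phase. The step also shows a reaction energy of 0.9 kcal/mol in electronic energy between the separate, relaxed molecules of the two sides at ωB97M-V/def2-TZVP//B3LYP-D3(BJ)/def2-SVP in the gas phase. The blind forecast of 2.0 kcal/mol for the reaction energy in electronic energy between the separate, relaxed molecules of the two sides at ωB97M-V/def2-TZVP//B3LYP-D3(BJ)/def2-SVP in the gas phase lies 1.1 kcal/mol over the calculated value and counts as a hit.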